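`Clc1cccc([N:3]=[N+:5]=[N-:9])c1.CS(=O)(=O)[C:6]#[N:8]`

The bonds to be made are N3-C6 and N9-N8, as the step is drawn here: `Clc1cccc([N:3]=[N+:5]=[N-:9])c1.CS(=O)(=O)[C:6]#[N:8]>>CS(=O)(=O)[c:6]1[n:3](-c2cccc(Cl)c2)[n:5][n:9][n:8]1`. The drawing marks no bond as broken. The step drawn here, read from left to right, is a 1,3-dipolar cycloaddition of an organic azide to a nitrile.

In the azide `[N-:9]=[N+:5]=[N:3]c1cccc(Cl)c1`, N3 carries the chlorophenyl ring, N5 stands in the middle of the chain, and N9 is its free end. In the nitrile `CS(=O)(=O)[C:6]#[N:8]`, C6 carries the methylsulfonyl group and is triple-bonded to N8. The two ends of the azide chain have to reach the two atoms of that triple bond, N3 going to C6 and N9 going to N8. The product `CS(=O)(=O)[c:6]1[n:8][n:9][n:5][n:3]1-c1cccc(Cl)c1` holds a five-membered ring of one carbon and four nitrogen atoms, with the chlorophenyl ring on a ring nitrogen and the methylsulfonyl group on the ring carbon. Both N5-N9 and C6-N8 stand in that ring as well.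

How high is the climb between these two ends? And what becomes of that height when the same structures are evaluated in other ways? A barrier is a statement about one saddle point with several choices attached to it: the kind of energy, the zero, the level and the medium. Each choice has to travel with the number.

Throughout, energies are given in electronic energy at ωB97M-V/def2-TZVP//B3LYP-D3(BJ)/def2-SVP in the gas phase, unless something else is named, and a barrier is counted from the separated molecules. For this saddle point, the calculation finds a 17.6 kcal/mol barrier in electronic energy above the separated molecules at ωB97M-V/def2-TZVP//B3LYP-D3(BJ)/def2-SVP in the gas phase.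

That figure is one of several for the same structures. Now keep the geometries fixed and vary only the method used to evaluate their energies. Side by side, the barrier in electronic energy above the separated molecules in the gas phase, always with the saddle point and the minima on both sides as optimised at B3LYP-D3(BJ)/def2-SVP, comes to 9.5 kcal/mol at B3LYP-D3(BJ)/def2-SVP, 17.9 kcal/mol at B3LYP/6-31G(d), 10.0 kcal/mol at B3LYP-D3(BJ)/6-31G(d), 15.9 kcal/mol at M06-2X/6-311+G(d,p) and 17.6 kcal/mol at ωB97M-V/def2-TZVP.

Each of these can be read against the level at which the geometries were optimised. How far does each one stand from it? For the first comparison, going from B3LYP-D3(BJ)/def2-SVP to B3LYP/6-31G(d)//B3LYP-D3(BJ)/def2-SVP, in electronic energy in the gas phase, raises the barrier, counted from the separated molecules, by 8.4 kcal/mol. For the second, going from B3LYP-D3(BJ)/def2-SVP to B3LYP-D3(BJ)/6-31G(d)//B3LYP-D3(BJ)/def2-SVP, in electronic energy in the gas phase, moves the barrier, counted from the separated molecules, by 0.5 kcal/mol, which counts as about the same. For the third, going from B3LYP-D3(BJ)/def2-SVP to M06-2X/6-311+G(d,p)//B3LYP-D3(BJ)/def2-SVP, in electronic energy in the gas phase, raises the barrier, counted from the separated molecules, by 6.4 kcal/mol.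

Solvent enters last, with two continuum models for each of two solvents. In the first pairing, going from the gas phase to a conductor-like polarizable continuum model of acetonitrile at B3LYP-D3(BJ)/def2-SVP, in electronic energy, raises the barrier, counted from the separated molecules, by 2.3 kcal/mol. In the second, going from the gas phase to the SMD (solvation model based on density) continuum model of acetonitrile at B3LYP-D3(BJ)/def2-SVP, in electronic energy, moves the barrier, counted from the separated molecules, by 0.4 kcal/mol, which counts as about the same. Turning to the other solvent, going from the gas phase to a conductor-like polarizable continuum model of toluene at B3LYP-D3(BJ)/def2-SVP, in electronic energy, raises the barrier, counted from the separated molecules, by 1.3 kcal/mol. With its second model, going from the gas phase to the SMD (solvation model based on density) continuum model of toluene at B3LYP-D3(BJ)/def2-SVP, in electronic energy, moves the barrier, counted from the separated molecules, by 0.6 kcal/mol, which counts as about the same.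

Where does the step lead once the ring has closed? The path shows a -29.7 kcal/mol reaction energy in electronic energy between the minima at the two ends of the path at B3LYP-D3(BJ)/def2-SVP in the gas phase. The step has a -32.2 kcal/mol reaction energy in electronic energy between the minima at the two ends of the path at ωB97M-V/def2-TZVP//B3LYP-D3(BJ)/def2-SVP in the gas phase.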